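`C/[CH:1]=[CH:4]/[CH2:5][S:8][C:7]#[N:2]>>C[C@@H:1]([CH:4]=[CH2:5])[N:2]=[C:7]=[S:8]`

`Fc1ccccc1/[CH:1]=[CH:4]/[CH2:5][S:8][C:7]#[N:2]>>Fc1ccccc1[C@@H:1]([N:2]=[C:7]=[S:8])[CH:4]=[CH2:5]`

The two reactions drawn here belong to one class: read from left to right, each is a [3,3]-sigmatropic rearrangement of an allylic cyanate or thiocyanate to an isocyanate or isothiocyanate.

What stays the same in both reactions is the set of six reacting atoms: C1, C4, C5, S8, C7 and N2. The reactant of the methyl member and that of the 2-fluorophenyl member are each an allylic thiocyanate. The double bond C4-C1 stands next to the methylene carbon C5, and C5 carries the sulfur S8 of the thiocyanate group, in which S8 is bonded to C7 and C7 is triply bonded to N2. In both reactions the new bond N2-C1 forms and S8-C5 breaks in the same step, and at the transition state the reacting atoms form a ring of six atoms. As drawn, C4-C1 drops to a single bond, while C5-C4 and C7-S8 each rise to a double bond. N2-C7, triple in the reactant, is double in the product. The one group that is changed sits on C1, an atom that gains a bond: the methyl member has a methyl group there, and the 2-fluorophenyl member has a 2-fluorophenyl group. Each product is an allylic isothiocyanate, with C1 carrying N2 of the isothiocyanate group, the vinyl group made up of C4 and C5, one hydrogen and the changed group.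

Gaps of 1.0 kcal/mol or less are left uncalled; no structure is optimised anew for either level: the geometries are those of B3LYP-D3(BJ)/def2-SVP; the two barriers have the same kind of zero: the reactant at its lowest located minimum; every barrier below is an electronic energy in the gas phase.

The methyl member's barrier stands at 24.6 kcal/mol and the 2-fluorophenyl member's at 26.2 kcal/mol at M06-2X/def2-TZVP, a gap of 1.6 kcal/mol with the methyl member as the lower.

The methyl member comes to a barrier of 25.2 kcal/mol at ωB97M-V/def2-TZVP, the 2-fluorophenyl member to one of 26.5 kcal/mol; the gap is 1.3 kcal/mol, and the lower barrier is the methyl member's.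

Set against M06-2X/def2-TZVP, ωB97M-V/def2-TZVP moves the methyl member's barrier by +0.6 kcal/mol and the 2-fluorophenyl member's by +0.3 kcal/mol; taken as the 2-fluorophenyl member's barrier less the methyl member's, the gap is +1.6 kcal/mol at M06-2X/def2-TZVP and +1.3 kcal/mol at ωB97M-V/def2-TZVP, a move of 0.3 kcal/mol.

Among 206 counted pairs that 148 reactions of the class form, the sizes of the moves have these medians: 2.4 kcal/mol for a barrier, 0.2 kcal/mol for a gap; for eight of ten gaps the move is 0.3 kcal/mol or less; counted over the 139 pairs whose gap is called at M06-2X/def2-TZVP: the same order at ωB97M-V/def2-TZVP in 134, the other order in none, too close to call in 5; the count takes in this pair too.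

Should a further pair of this class come up, what the gap is at M06-2X/def2-TZVP serves as the estimate at ωB97M-V/def2-TZVP, and eight of ten stay within 0.3 kcal/mol of that; a single barrier is another matter: its median move, 2.4 kcal/mol, is at least twice the gap's, 0.2 kcal/mol; these numbers leave aside how near either level comes to the truth.

Here the gap moves by 0.3 kcal/mol, which is within the allowance of 0.3 kcal/mol; the methyl member has the lower barrier at M06-2X/def2-TZVP and at ωB97M-V/def2-TZVP alike: the order holds.

How often such an estimate holds was counted on some computed cases of the class; for further cases it may hold less often.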